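`Br[C:8]([CH2:9][CH2:2][CH:6]=[CH2:3])=[CH2:4]`

What has to change for this step to happen at all? C3-C4 forms and C2-C9 breaks. Between these two events the double bonds move over: C3-C6 drops to a single bond and C6-C2 rises to a double bond, while C8-C4 drops to a single bond and C9-C8 rises to a double bond. The labelled reaction is `Br[C:8]([CH2:9][CH2:2][CH:6]=[CH2:3])=[CH2:4]>>Br[C:8](=[CH2:9])[CH2:4][CH2:3][CH:6]=[CH2:2]`.

What do the two sides look like once the labels are taken away? The reactant is `C=CCCC(=C)Br` and the product is `C=CCCC(=C)Br`. The bromine stays on C8 throughout. At the saddle point the six reacting carbon atoms C3, C4, C8, C9, C2 and C6 form a ring of six atoms, and its shape is a boat.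

Before any height is quoted, a sceptic asks what the height is counted from and in which setting. Here is the convention: barriers are counted from the reactant at its lowest located minimum; unless something else is named they are given in electronic energy, in the gas phase, at B3LYP-D3(BJ)/def2-SVP. The saddle point and the minima on both sides were optimised in that setting, and every other level is a single point on those structures.

How high is the climb at the geometry's own level? The calculation gives a barrier of 38.2 kcal/mol in electronic energy above the reactant at its lowest located minimum at B3LYP-D3(BJ)/def2-SVP in the gas phase. And what separates the two sides? The same calculation gives a reaction energy of 0.0 kcal/mol in electronic energy between the separate, relaxed molecules of the two sides at B3LYP-D3(BJ)/def2-SVP in the gas phase.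

A barrier is always a barrier at some level. How does the number respond when only the basis set is exchanged and the functional is kept? The calculation gives a barrier of 37.4 kcal/mol in electronic energy above the reactant at its lowest located minimum at B3LYP-D3(BJ)/def2-TZVP//B3LYP-D3(BJ)/def2-SVP in the gas phase. Held against the starting value, going from B3LYP-D3(BJ)/def2-SVP to B3LYP-D3(BJ)/def2-TZVP//B3LYP-D3(BJ)/def2-SVP, in electronic energy in the gas phase, moves the barrier, counted from the reactant at its lowest located minimum, by 0.7 kcal/mol, which counts as about the same. For the two sides this level gives a reaction energy of 0.0 kcal/mol in electronic energy between the separate, relaxed molecules of the two sides at B3LYP-D3(BJ)/def2-TZVP//B3LYP-D3(BJ)/def2-SVP in the gas phase.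

What happens when the functional is exchanged as well? For the two sides the calculation gives a reaction energy of 0.0 kcal/mol in electronic energy between the separate, relaxed molecules of the two sides at ωB97M-V/def2-TZVP//B3LYP-D3(BJ)/def2-SVP in the gas phase. For the climb it gives a barrier of 44.0 kcal/mol in electronic energy above the reactant at its lowest located minimum at ωB97M-V/def2-TZVP//B3LYP-D3(BJ)/def2-SVP in the gas phase. Held against the geometry's own level, going from B3LYP-D3(BJ)/def2-SVP to ωB97M-V/def2-TZVP//B3LYP-D3(BJ)/def2-SVP, in electronic energy in the gas phase, raises the barrier, counted from the reactant at its lowest located minimum, by 5.9 kcal/mol.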